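Question: for `C/[N+:7]([O-:4])=[N:8]/C(F)(F)F.CO[CH:6]=[CH2:5]>>CO[C@@H:6]1[O:4][N:7](C)[N:8](C(F)(F)F)[CH2:5]1`, how high is the barrier of this step, and by how much does the figure differ between the calculations?

The ring of atoms in which the bonds change has five members at the saddle point, running O4, N7, N8, C5, C6 and back to O4, and this saddle point is the exo one. Three of those atoms come from `C/[N+:7]([O-:4])=[N:8]/C(F)(F)F`. O4 is the oxide oxygen, drawn with a negative formal charge and bonded to N7. N7 carries a positive formal charge and the methyl group, and it is drawn with a double bond to N8. N8 carries the trifluoromethyl group. The chain O4, N7, N8 therefore has an oxygen at one end and a nitrogen at the other.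

The other two atoms come from `CO[CH:6]=[CH2:5]`. C6 carries the methoxy group, C5 is the methylene end, and a double bond joins them. The labels pair the ends: O4 meets the methoxy-bearing carbon C6, and N8 meets the methylene end C5. Two bonds form, N8-C5 and O4-C6. N8-N7 drops to a single bond, and C5-C6 drops to a single bond.

The result as drawn is `CO[C@@H:6]1[O:4][N:7](C)[N:8](C(F)(F)F)[CH2:5]1`, a saturated ring with no formal charges. In it, C6 is bonded to O4, C5, the methoxy oxygen and one hydrogen, and it is a stereocentre. C5 is a methylene group between C6 and N8. N7 is bonded to O4, N8 and the methyl group, and N8 to N7, C5 and the trifluoromethyl group. What remains is the height of the saddle point on the way to this ring.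

Energies are electronic, at B3LYP-D3(BJ)/def2-SVP; the barrier is counted from the complex of the two partners; each number in a solvent rests on single points at the gas-phase geometries and is set against the gas phase; 0.5 kcal/mol or less counts as about the same. The calculation gives this step a barrier of 22.6 kcal/mol in the gas phase. In acetonitrile the conductor-like model lowers the barrier by 0.8 kcal/mol and SMD lowers it by 1.2 kcal/mol. In toluene the conductor-like model lowers the barrier by 0.4 kcal/mol and SMD lowers it by 0.8 kcal/mol: the first counts as about the same as in the gas phase. In the conductor-like model the barrier comes out about the same in acetonitrile and in toluene: 0.4 kcal/mol apart. Charges are IAO charges. The labelled atoms are the oxide oxygen O4, the nitrogens N7 and N8, and the alkene carbons C5 and C6; N8-C5 and O4-C6 form at them, and N8-N7 and C5-C6 drop to single bonds. At the transition state the labelled atoms bear 0.23 e less charge, signs aside, than at the reactant end of the path. Of every 100 steps computed alike whose labelled atoms bear over 0.10 e less charge, signs aside, at the transition state, acetonitrile in the conductor-like model lowers the barrier in 31, leaves it about the same in 36 and raises it in 33: this step is one of the 31 with the lower barrier; in SMD acetonitrile lowers this step's barrier.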